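`O=[N+]([O-])c1ccc([C:7]2([C:8](=[O:5])[N-:9][Br:1])CC2)cc1`

Let us put one question on the board and stay with it: when the group on C7 changes, how high is the barrier for carrying that carbon over to N9, and what else changes alongside it?

We begin with a drawing, the 4-nitrophenyl member, `O=[N+]([O-])c1ccc([C:7]2([C:8](=[O:5])[N-:9][Br:1])CC2)cc1>>O=[N+]([O-])c1ccc([C:7]2([N:9]=[C:8]=[O:5])CC2)cc1.[Br-:1]`. Let us go through it from left to right, atom by atom. The drawn molecule carries a three-membered carbon ring, and that ring stands unchanged in the product. On one ring carbon, C7, sit two substituents: the group that varies through the series, and a carbonyl carbon, C8, with its oxygen O5. C8 is bonded to N9, N9 carries the formal negative charge, and N9 is bonded to Br1. On the right of the arrow C7 is bonded to N9, and C8 is bonded to N9 and O5 alone.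

So we count the changes as drawn. C7-N9 forms. C7-C8 breaks. N9-Br1 breaks, and the bromine leaves with the negative charge as `[Br-]`. C8-N9 rises to a double bond. So the ring carbon C7 moves from C8 over to N9, taking its ring and the varied group along, and all of this belongs to the same step as drawn.

The six members share this skeleton and differ in the one group on C7. We take them in turn: 4-nitrophenyl, phenyl, tert-butyl, 4-methylphenyl, 4-chlorophenyl, 4-cyanophenyl. Let us sort them by what stands on C7. In five of them C7 is bonded to a carbon of a benzene ring, as in the phenyl member, `[O:5]=[C:8]([N-:9][Br:1])[C:7]1(c2ccccc2)CC1`. In four of those five a substituent stands on the ring carbon opposite that bond: the nitro group in the 4-nitrophenyl member, the methyl group in the 4-methylphenyl member, the chlorine atom in the 4-chlorophenyl member and the cyano group in the 4-cyanophenyl member. In each of the four, the benzene ring separates that substituent from C7. The phenyl member has a hydrogen in that position. The tert-butyl member, `CC(C)(C)[C:7]1([C:8](=O)[N-:9][Br:1])CC1`, forms a group of its own: C7 is bonded to a carbon that carries three methyl groups.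

That leaves us with two groups as drawn, five members with a benzene ring on C7 and one with a tert-butyl group there. Several questions lie open. How high is the barrier in each member? Does the reaction energy move with it? And at the transition state, how long is C7-C8, where does the charge stand, and how far has each bond come?

Before any energy goes on the board we fix the convention: here the level is ωB97M-V/def2-TZVP//B3LYP-D3(BJ)/ma-def2-SVP (with p functions on hydrogen) in a conductor-like polarizable continuum model of water, energies are told in electronic energy and a barrier is measured from the minimum at the reactant end of the path, save where something else is named; the geometries were optimised in that medium too.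

Now the climb itself. We write the six barriers in one line, in rising order of the barrier in electronic energy above the minimum at the reactant end of the path at ωB97M-V/def2-TZVP//B3LYP-D3(BJ)/ma-def2-SVP (with p functions on hydrogen) in a conductor-like polarizable continuum model of water: the tert-butyl member, 16.4 kcal/mol; the 4-methylphenyl member, 17.7 kcal/mol, and the phenyl member, 17.8 kcal/mol, and the 4-chlorophenyl member, 18.1 kcal/mol, and the 4-cyanophenyl member, 18.7 kcal/mol, and the 4-nitrophenyl member, 18.7 kcal/mol, about the same. Across the series that gives a range of 2.3 kcal/mol between the lowest and the highest value of the barrier in electronic energy above the minimum at the reactant end of the path at ωB97M-V/def2-TZVP//B3LYP-D3(BJ)/ma-def2-SVP (with p functions on hydrogen) in a conductor-like polarizable continuum model of water in the series.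

We leave that line standing and turn to the other end of the path, where bromide has left and the product stands drawn. Beneath the barriers we write the reaction energies, in rising order of the reaction energy in electronic energy between the minima at the two ends of the path at ωB97M-V/def2-TZVP//B3LYP-D3(BJ)/ma-def2-SVP (with p functions on hydrogen) in a conductor-like polarizable continuum model of water: the tert-butyl member, -43.4 kcal/mol; the 4-methylphenyl member, -39.9 kcal/mol, and the 4-nitrophenyl member, -39.7 kcal/mol, and the 4-cyanophenyl member, -39.6 kcal/mol, and the 4-chlorophenyl member, -39.5 kcal/mol, and the phenyl member, -38.9 kcal/mol, about the same.

Next we go to the transition state itself. To talk about bonds and charges there we need a second convention: the charges are IAO charges and the bond orders are of Wiberg's kind, in the IAO basis, at B3LYP-D3(BJ)/ma-def2-SVP (with p functions on hydrogen). As for where the structure stands along the path, the transition state is central in all six members.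

Take the breaking bond alone: what length does C7-C8 have in each member? We mark C7-C8 at 1.70 Å at the transition state of the 4-nitrophenyl member, C7-C8 at 1.69 Å at the transition state of the phenyl member and C7-C8 at 1.67 Å at the transition state of the tert-butyl member. Beside them go C7-C8 at 1.69 Å at the transition state of the 4-methylphenyl member, C7-C8 at 1.69 Å at the transition state of the 4-chlorophenyl member and C7-C8 at 1.69 Å at the transition state of the 4-cyanophenyl member.

Now the charge, one atom at a time. In the drawing N9 starts with the formal negative charge, and the bromide on the right of the arrow ends with it. On N9 the calculation finds -0.35 e on N9 at the transition state of the 4-nitrophenyl member, -0.35 e on N9 at the transition state of the phenyl member and -0.34 e on N9 at the transition state of the tert-butyl member. The remaining members carry -0.36 e on N9 at the transition state of the 4-methylphenyl member, -0.35 e on N9 at the transition state of the 4-chlorophenyl member and -0.35 e on N9 at the transition state of the 4-cyanophenyl member. The departing bromine holds -0.71 e on Br1 at the transition state of the 4-nitrophenyl member and -0.71 e on Br1 at the transition state of the tert-butyl member.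

What remains is how far each bond has come, and we look at members whose drawings differ on C7. Start from the three methyl groups on the board: C7-N9 has made 27% of its change in bond order, C7-C8 has made 32% of its change in bond order, and N9-Br1 has made 64% of its change in bond order. Now we turn to the benzene ring with the nitro group: C7-N9 has made 28% of its change in bond order at the transition state of the 4-nitrophenyl member, C7-C8 has made 36% of its change in bond order, and N9-Br1 has made 65% of its change in bond order. The ring with the methyl group comes next: C7-N9 has made 26% of its change in bond order at the transition state of the 4-methylphenyl member, C7-C8 has made 34% of its change in bond order, and N9-Br1 has made 65% of its change in bond order.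

One comparison inside a single member is left for the board, the bond to bromine against each bond at C7. N9-Br1 is further along than C7-N9 at the transition state of the phenyl member, and at the transition state of the phenyl member, C7-C8 is less advanced than N9-Br1.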